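`Cl[C:3]([CH:4]=[CH2:5])=[CH2:9].COC(=O)[C:8](Br)=[CH2:6]`

Student: What changes in this ring-forming reaction when the bromine on C8 is swapped for fluorine?

Tutor: Start with the ring of reacting atoms: C3, C4, C5, C8, C6 and C9, six atoms in all, and the transition state is endo, with the ester carbonyl s-cis to the C8-C6 double bond, in both members. The diene `[CH2:5]=[CH:4][C:3](=[CH2:9])Cl` supplies C9, C3, C4 and C5, with the chlorine on C3. The other partner supplies C6 and C8. In the bromo member it is `[CH2:6]=[C:8](Br)C(=O)OC`, and in the fluoro member it is `[CH2:6]=[C:8](F)C(=O)OC`, each with its halogen and the ester group on C8.

Two new bonds close the ring, C5-C8 and C9-C6. C4-C3 rises to a double bond, while C5-C4, C3-C9 and C8-C6 each drop to a single bond. The products are `COC(=O)[C@]1(Br)CC=C(Cl)CC1` and `COC(=O)[C@]1(F)CC=C(Cl)CC1`.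

Now look at where your change sits. The varied group stands directly on C8, an atom that gains a bond in this step. That leaves two open questions. What does the swap do to the barrier? And what does it do to the transition state?

Take the barrier to begin with. The level is ωB97M-V/def2-TZVP//B3LYP-D3(BJ)/def2-SVP in the gas phase and the energies are given in electronic energy, unless something else is named; a barrier is counted from the separated molecules. In the calculation, from the fluoro member to the bromo member the barrier in electronic energy above the separated molecules at ωB97M-V/def2-TZVP//B3LYP-D3(BJ)/def2-SVP in the gas phase goes down by 2.4 kcal/mol, from 18.7 kcal/mol to 16.3 kcal/mol.

Next come the transition states. By bond order is meant the Wiberg bond order in the IAO basis, at B3LYP-D3(BJ)/def2-SVP. The bond to ask about is C5-C8, which ends on the atom carrying the varied group, and its partner for comparison is C9-C6. Which of the two has come further? For the bromine case, at the transition state of the bromo member, C5-C8 is less advanced than C9-C6. Turning to fluorine, at the transition state of the fluoro member, C5-C8 is less advanced than C9-C6.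

How do the two members compare in the progress of these bonds? The two members are about the same in the mean share of their change in bond order that the two forming bonds have made, the share of its change in bond order that C5-C8 has made and the share of its change in bond order that C9-C6 has made, all at the transition state.

How evenly do the two new bonds change? The synchronicity at the transition state of the bromo member, 0.57, is smaller than that at the transition state of the fluoro member, 0.66.

And where on the path does the saddle point sit? The transition state is early in both members.

Where does each reaction end? The bromo member comes to a reaction energy for the bromo member of -51.5 kcal/mol in electronic energy between the separate, relaxed molecules of the two sides at ωB97M-V/def2-TZVP//B3LYP-D3(BJ)/def2-SVP in the gas phase. The fluoro member comes to a reaction energy for the fluoro member of -50.5 kcal/mol in electronic energy between the separate, relaxed molecules of the two sides at ωB97M-V/def2-TZVP//B3LYP-D3(BJ)/def2-SVP in the gas phase.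

One more look at the barrier closes the answer: the barrier in electronic energy above the separated molecules at B3LYP-D3(BJ)/def2-SVP in the gas phase for the bromo member, 8.9 kcal/mol, is lower than that for the fluoro member, 11.2 kcal/mol.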